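`Fc1ccccc1[C:3]#[N+:8][O-:5].COC[C:7]#[CH:4]>>COC[c:7]1[c:3](-c2ccccc2F)[n:8][o:5][cH:4]1`

`CC[C:3]#[N+:8][O-:5].COC[C:7]#[CH:4]>>CC[c:3]1[n:8][o:5][cH:4][c:7]1COC`

Taken from left to right as drawn, each of the two reactions is a 1,3-dipolar cycloaddition of a nitrile oxide to an alkyne.

A single group separates the two: C3 bears a 2-fluorophenyl group in the 2-fluorophenyl member, drawn at the head, and an ethyl group in the ethyl member. On the left-hand side of each reaction stand two separate molecules. One is the nitrile oxide, a chain of C3, N8 and O5 with a triple bond C3-N8, a positive formal charge on N8 and a negative formal charge on O5. The other, the same in both members, is the alkyne with its triple bond C7-C4. On the right-hand side stands one molecule, with a five-membered ring of C3, N8, O5, C4 and C7 and neither formal charge. Two bonds form, C3-C7 and O5-C4, and they exist on the right-hand side alone. No bond between the labelled atoms breaks outright; what is gone are the two triple bonds, as C3-N8 and C7-C4 stand on the right-hand side as bonds of the ring. The changed group sits on an atom whose bonds change, on either side: on the left C3 carries it beside N8, and on the right C3 carries it as a ring atom bonded to N8 and C7. In the 2-fluorophenyl member the fluorine stands on the phenyl carbon next to the one bonded to C3.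

Structures are not part of the comparison: reactants and products are those of B3LYP-D3(BJ)/def2-SVP, and so are the harmonic frequencies; the level B3LYP-D3(BJ)/def2-SVP and the gas phase are common to the four reaction energies; lower means more negative or less positive, and a lower member is named only where the two differ by more than 1.0 kcal/mol; for both members the reaction energy is taken between the separate, relaxed molecules of the two sides, right-hand side less left-hand side; in the free energies the temperature is 298.15 K and each molecule is an ideal gas at 1 atm; a product that is one molecule has less free motion than the two reactants had, and only the free energy counts that loss of entropy.

For the reaction energy in electronic energy the calculation returns -81.8 kcal/mol for the 2-fluorophenyl member and -83.1 kcal/mol for the ethyl member, so that the ethyl member lies 1.3 kcal/mol lower.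

The reaction energies in free energy are -62.7 kcal/mol (the 2-fluorophenyl member) and -64.2 kcal/mol (the ethyl member); the difference comes to 1.5 kcal/mol, and the lower value belongs to the ethyl member.

The difference, the ethyl member's reaction energy less the 2-fluorophenyl member's, is itself a reaction energy: that of a formal exchange, the ethyl member's reaction run forwards and the 2-fluorophenyl member's run backwards.

As the kind of energy changes, the 2-fluorophenyl member's reaction energy shifts by +19.1 kcal/mol, the ethyl member's by +18.9 kcal/mol: the difference goes from -1.3 kcal/mol to -1.5 kcal/mol, a change of 0.2 kcal/mol.

In this class, where 245 pairs of 172 reactions are counted, a reaction energy shifts by 17.8 kcal/mol in the median, a difference by 0.7 kcal/mol (sizes only); eight in ten differences change by 1.3 kcal/mol at most; for the 156 pairs that can be ranked in electronic energy, the ranking in free energy is the same in 143, reversed in none and too close to call in 13; the pairs counted for the class include this pair.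

On a further pair from this class, take the difference in free energy to be its value in electronic energy: within 1.3 kcal/mol of that value eight times out of ten; the ranking is kept in 143 of 156 ranked pairs; for a single reaction energy the median shift is 17.8 kcal/mol: at least twice a difference's 0.7 kcal/mol; the accuracy of the harmonic treatment is not what these counts test.

This pair's own difference changes by 0.2 kcal/mol between the two settings, within the rule's 1.3 kcal/mol; the ethyl member stays the lower member, in electronic energy and in free energy.

How often such an estimate holds was counted on some computed cases of the class; for further cases it may hold less often.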